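`C[N+:3](=[CH2:6])[CH2-:5].CC(=O)N[CH:7]=[CH2:2]`

The structures as drawn put a methyl group on N3 of one reactant and an acetamido group on C7 of the other: `C[N+:3](=[CH2:6])[CH2-:5].CC(=O)N[CH:7]=[CH2:2]>>CC(=O)N[C@H:7]1[CH2:5][N:3](C)[CH2:6][CH2:2]1`. The step drawn here, read from left to right, is a 1,3-dipolar cycloaddition of an azomethine ylide to an alkene.

The ylide `C[N+:3](=[CH2:6])[CH2-:5]` is a chain of three heavy atoms, C6, N3 and C5, with N3 as its middle atom. N3 bears the formal positive charge and a double bond to C6. C5 is a methylene end with the formal negative charge, and a single bond ties it to N3. The alkene `CC(=O)N[CH:7]=[CH2:2]` has its double bond between C7 and C2. The acetamido group is attached to C7 through its nitrogen, and C2 is an unsubstituted methylene end. The product side holds one molecule, `CC(=O)N[C@H:7]1[CH2:5][N:3](C)[CH2:6][CH2:2]1`, a saturated five-membered ring of four carbons and one nitrogen. Two bonds are new in it: C6-C2 forms between one end of the ylide and the unsubstituted end of the alkene, and C5-C7 forms between the other end of the ylide and the carbon bearing the acetamido group. C6-N3 drops to a single bond, and C2-C7 drops to a single bond. N3 is a neutral ring nitrogen in the product, and C5 carries no formal charge there. C7 is a stereocentre in the product, drawn with one configuration.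

The class is one in which two molecules become one; a reaction energy here is the product side's energy less the reactant side's, taken between the separate, relaxed molecules of the two sides; a single level serves throughout, B3LYP-D3(BJ)/def2-SVP in the gas phase, for geometries and harmonic frequencies too. In electronic energy the reaction energy is -67.0 kcal/mol, with zero-point energy -60.8 kcal/mol: this step's correction comes to +6.2 kcal/mol. Zero-point energy is what vibrations hold even at absolute zero; two molecules end as one, so free motion has turned into further vibrations, and the product side holds more zero-point energy. Across all classes, over 22,029 computed steps in which two molecules become one (none larger than 28 non-hydrogen atoms), the middle one of the corrections is +4.5 kcal/mol; four in five stay between +3.4 kcal/mol and +5.6 kcal/mol; without a class to go by, the estimate is the electronic reaction energy plus 4.5 kcal/mol, give or take 1.1 kcal/mol. That margin comes from the classes counted, most of them cycloadditions, and holds less often outside them. Set apart as this class, 449 counted steps show a median correction of +5.2 kcal/mol, with +4.6 kcal/mol to +6.3 kcal/mol for four in five; the step told here stands inside that range. To estimate the reaction energy with zero-point energy of a further step of this class, add 5.2 kcal/mol to its electronic reaction energy and allow 1.1 kcal/mol (how far that range reaches from its median); such a margin covers the correction alone and says nothing of how accurate either reaction energy is. Here the rule by the count of molecules yields -62.5 kcal/mol and the calculation -60.8 kcal/mol: a gap of 1.7 kcal/mol, outside that rule's margin of 1.1 kcal/mol. Worked with the class's median, -67.0 kcal/mol plus 5.2 kcal/mol comes to -61.8 kcal/mol, 1.0 kcal/mol from the computed -60.8 kcal/mol, inside the class's margin of 1.1 kcal/mol; on this step the class's rule is the closer of the two.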